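`C[C:3]1=[C:9](c2cccc(C#N)c2)[CH2:4]S[CH2:6]1>>C[c:3]1[c:9](-c2cccc(C#N)c2)[cH:4]s[cH:6]1.[H][H]`

`C[Si](C)(C)O[C:9]1=[C:3](C)[CH2:6]S[CH2:4]1>>C[Si](C)(C)O[c:9]1[c:3](C)[cH:6]s[cH:4]1.[H][H]`

Each of the two reactions drawn here, read from left to right, is a loss of dihydrogen from a five-membered ring (a 1,4-elimination across the ring).

Both reactions share one ring and one set of reacting atoms. Each reactant is a dihydrothiophene: a five-membered ring of C3, C9, C4, the sulfur atom and C6, with a double bond between C3 and C9. C4 and C6 are methylene carbons, each bonded to the sulfur atom, and C3 carries a methyl group. H4 stands on C4 and H6 on C6. In both reactions, H4-C4 and C6-H6 break and H4-H6 forms. Within the ring, C9-C3 drops to a single bond, and C4-C9 and C3-C6 each rise to a double bond. The one group changed is the substituent on C9. In the 3-cyanophenyl member, C9 bears a phenyl ring with a cyano group at its meta position; in the trimethylsiloxy member, C9 bears an oxygen atom bonded to a silicon atom with three methyl groups. Of the three bonds that form or break, none is at C9, which stands next to C4, the carbon that gives up H4. The products of each member are dihydrogen and a thiophene ring that keeps the methyl group on C3 and the member's own group on C9.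

The two barriers have the same kind of zero: the reactant at its lowest located minimum; no structure is optimised anew for either level: the geometries are those of B3LYP-D3(BJ)/def2-SVP; at 1.0 kcal/mol or less a gap counts as too close to call; the numbers compared are electronic energies in the gas phase.

The 3-cyanophenyl member's barrier stands at 63.7 kcal/mol and the trimethylsiloxy member's at 66.3 kcal/mol at M06-2X/def2-TZVP: the two lie 2.6 kcal/mol apart, and the 3-cyanophenyl member has the lower barrier.

For the 3-cyanophenyl member the barrier at ωB97M-V/def2-TZVP is 62.8 kcal/mol, for the trimethylsiloxy member it is 64.9 kcal/mol, a gap of 2.1 kcal/mol with the 3-cyanophenyl member as the lower.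

The barriers move by -0.9 kcal/mol for the 3-cyanophenyl member and by -1.4 kcal/mol for the trimethylsiloxy member between M06-2X/def2-TZVP and ωB97M-V/def2-TZVP; the gap, the trimethylsiloxy member's barrier less the 3-cyanophenyl member's, goes from +2.6 kcal/mol to +2.1 kcal/mol: a move of 0.5 kcal/mol.

Over 245 counted pairs, made of 213 reactions of this class, a barrier's move has a median size of 1.1 kcal/mol, a gap's move one of 0.1 kcal/mol, and eight of ten gaps move by no more than 0.2 kcal/mol; of the 90 pairs whose gap is called at M06-2X/def2-TZVP, the order at ωB97M-V/def2-TZVP is the same in 78, the reverse in none and too close to call in 12; this pair is one of those counted.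

Should a further pair of this class come up, the gap at ωB97M-V/def2-TZVP is usually found within 0.2 kcal/mol of the gap at M06-2X/def2-TZVP; against a gap's 0.1 kcal/mol, a barrier's own median move is 1.1 kcal/mol: twice as much or more; none of these numbers says how accurate either level is.

This pair's gap moves by 0.5 kcal/mol, beyond the allowance of 0.2 kcal/mol; and the order stands: the lower barrier is the 3-cyanophenyl member's at M06-2X/def2-TZVP and at ωB97M-V/def2-TZVP.

How often such an estimate holds was counted on some computed cases of the class; for further cases it may hold less often.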